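What could the forecaster see, and what could it not? It had the structures, the list of bonds that change, the level of theory and the medium. It had no number of the calculation: no energy, no length, no bond order. The one thing to rely on at the start is the drawing: `O=C(c1cccc([C:2]2=[CH:4][C:1](=[O:8])[C:6](=[O:5])[O:9]2)c1)C(F)(F)F>>O=C(c1cccc([C:2]([CH:4]=[C:1]=[O:8])=[O:9])c1)C(F)(F)F.[C-:6]#[O+:5]`. As drawn, from left to right, this step is a loss of carbon monoxide from a furan-2,3-dione to an alpha-oxoketene.

What does the drawing settle? The reactant holds a ring of five atoms: O9, C2, C4, C1 and C6. C2 carries the aryl ring, and that ring bears the trifluoroacetyl group. C2 and C4 share a double bond, C1 carries O8 as a carbonyl, and C6 carries O5 as a second carbonyl, so the two carbonyl carbons are neighbours. O9 closes the ring between C6 and C2. On the right of the arrow the ring is gone. O9-C6 and C6-C1 break, and both of them end on C6, so C6 leaves with O5 as carbon monoxide. What stays behind is an open chain: O9-C2 rises to a double bond, C4-C2 drops to a single bond, and C1-C4 rises to a double bond, while in the departing carbon monoxide C6-O5 rises to a triple bond. The drawing is silent on the height of the climb, on the stretch of each bond at the saddle point, and on where along the path that saddle point lies. Those are the things that have to be known.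

For the climb, the forecaster reasoned that the step should need heating to moderate temperatures, and it inferred its barrier from that. The forecaster thought of C6-C1 as an intrinsically weak single bond that should lengthen readily. The forecaster reasoned that the lone pair of O9 would have to swing into the new carbonyl on C2. It concluded that this would require O9-C6 to be largely gone at the transition state. It reasoned that O9-C6 should be stretched further than C6-C1 there. The forecaster judged that both bonds would be broken incompletely, and that the new pi bonds would be formed only in part. It concluded that the transition state should lie centrally between reactant and products.

How high is the climb, then? A number for it needs its terms: what follows is free energy (low modes after Grimme, 1 M) at ωB97M-V/def2-TZVP on geometries from B3LYP-D3(BJ)/def2-SVP in the gas phase wherever nothing else is named, with each barrier counted from the minimum at the reactant end of the path. The calculation finds a barrier of 23.2 kcal/mol in free energy (low modes after Grimme, 1 M) above the minimum at the reactant end of the path at ωB97M-V/def2-TZVP//B3LYP-D3(BJ)/def2-SVP in the gas phase. The blind forecast of 29.0 kcal/mol for the barrier in free energy (low modes after Grimme, 1 M) above the minimum at the reactant end of the path at ωB97M-V/def2-TZVP//B3LYP-D3(BJ)/def2-SVP in the gas phase came out 5.8 kcal/mol too high. What does the whole step cost, from one end to the other? The balance comes to a reaction energy of 4.5 kcal/mol in free energy (low modes after Grimme, 1 M) between the minima at the two ends of the path at ωB97M-V/def2-TZVP//B3LYP-D3(BJ)/def2-SVP in the gas phase.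

Is the optimised structure a true saddle point? It has a single imaginary frequency of 272i cm-1. Next comes the stretch of each breaking bond. The bond from the ring oxygen to the departing carbon appears as O9-C6 at 1.39 Å at the reactant end of the path and as O9-C6 at 2.08 Å at the transition state. The forecast of 2.02 Å for O9-C6 came out 0.06 Å too short, which counts as a hit. The link between the two carbonyl carbons runs from C6-C1 at 1.56 Å at the reactant end of the path to C6-C1 at 2.06 Å at the transition state. The forecast of 1.88 Å for C6-C1 came out 0.18 Å too short.

A length is one measure of a bond, and a sceptic asks for others. Bond orders are Wiberg bond orders in the IAO basis and charges are IAO charges, at B3LYP-D3(BJ)/def2-SVP. Has charge moved on the atoms involved? The departing carbon appears as C6 with a charge of 0.47 e at the reactant end of the path and as C6 with a charge of 0.28 e at the transition state. The ring oxygen is O9 with a charge of -0.32 e at the reactant end of the path and O9 with a charge of -0.42 e at the transition state. The ketone carbon is C1 with a charge of 0.30 e at the reactant end of the path and C1 with a charge of 0.43 e at the transition state.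

And the bonds of the products-to-be? The saddle point carries a bond order of 1.55 for O9-C2 at the transition state, a bond order of 1.43 for C1-C4 and a bond order of 1.21 for C4-C2. At the two carbonyl groups, the same structure has a bond order of 2.40 for C6-O5 and a bond order of 1.95 for O8-C1.

How much of the two breaking bonds is left? The bond order of C6-C1 at the transition state, 0.37, is larger than that of O9-C6, 0.24. Measured against the product end, O9-C6 has covered 76% of the way to its product bond order at the transition state, and C6-C1 has covered 58% of the way to its product bond order. The two breaking bonds have made 67% of their change in bond order on average. What does the motion across the saddle point stretch? C6-C1 makes up 66% of the stretching of the two breaking bonds in the imaginary mode, and O9-C6 makes up 34% of the stretching of the two breaking bonds in the imaginary mode. The sequence is the next thing to ask about: along the path O9-C6 changes before C6-C1, and along the path the bonds change in one stage. That leaves the place of the saddle point along the path. The blind forecast that the transition state would be central does not hold: the transition state is late.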